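Notes to self on the loss of dihydrogen from `CCC(N)=C(C)C`; the labelled version is `C[C:7](=[C:4](N)[CH2:6]C)[CH3:8]`.

Start with what sits where. C4 and C7 are the two ends of the drawn double bond. C4 carries the amino group and the ethyl group, whose methylene carbon is C6; C6 holds H6 and a methyl group. C7 carries two methyl groups, and one of them is C8, which holds H8. C6 and C8 are thus the two carbons flanking the double bond, one on each side, and each gives up one hydrogen.

The products are `[CH2:8]=[C:7](C)/[C:4](N)=[CH:6]/C` and `[H][H]`. Reading the drawn structures: C6-H6 breaks, C8-H8 breaks, and H6-H8 forms. In the carbon chain, C6-C4 rises to a double bond, C4-C7 drops to a single bond, and C8-C7 rises to a double bond. The amino group stays on C4 throughout, and the unlabelled methyl groups on C6 and C7 stay put as well. Counting round H8, C8, C7, C4, C6, H6 gives the ring of six reacting atoms at the transition state.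

Questions to carry along the path. Where in the stretch of bond changes does the transition state lie? How high is it? Do the two bonds from carbon to hydrogen let go one after the other, or do they go along with the new bond between the hydrogens? And how do the atoms stand near the product end?

Conventions, once: energies are given in electronic energy at B3LYP-D3(BJ)/def2-SVP in the gas phase, unless something else is named, and a barrier is counted from the minimum at the reactant end of the path. Also, the bond orders are of Wiberg's kind, in the IAO basis.

On the shape of the whole thing, the path has a single stage. There is then just one summit to locate. What to look at there is the pair of hydrogens: how close they have come to each other, and how long the bonds holding them to C6 and C8 have become. In the calculation, at 40% of the stretch of the path in which the bonds change the electronic energy at B3LYP-D3(BJ)/def2-SVP in the gas phase is 77.8 kcal/mol above the minimum at the reactant end of the path, with H6-H8 at 1.08 Å (bond order 0.43), C6-H6 at 1.52 Å (0.44), C8-H8 at 1.54 Å (0.45). This point is the summit itself: the transition state lies at 40% of the stretch of the path in which the bonds change.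

For the height, the path's own level yields a barrier in electronic energy above the minimum at the reactant end of the path at B3LYP-D3(BJ)/def2-SVP in the gas phase that comes to 77.8 kcal/mol. A single-point energy on the same geometry comes out as a barrier in electronic energy above the minimum at the reactant end of the path at ωB97M-V/def2-TZVP//B3LYP-D3(BJ)/def2-SVP in the gas phase that comes to 85.0 kcal/mol.

Now the question of order. For the two breaking bonds, along the path C8-H8 and C6-H6 change together. Setting one of them against the new bond, along the path C6-H6 and H6-H8 change together. The midpoints say where each change is centred: C6-H6 reaches half of its change at 38% of the stretch of the path in which the bonds change, and H6-H8 reaches half of its change at 43% of that stretch.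

Next, go to the product end of the stretch. The things to check there are the distance within the hydrogen pair, what remains of its ties to C6 and C8, and where the energy stands relative to the starting minimum. Computed there, at 97% of the stretch of the path in which the bonds change the electronic energy at B3LYP-D3(BJ)/def2-SVP in the gas phase is 55.0 kcal/mol above the minimum at the reactant end of the path, with H6-H8 at 0.80 Å (bond order 0.92), C6-H6 at 2.05 Å (0.06), C8-H8 at 2.15 Å (0.04).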